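What did the forecaster have before it, and what was withheld? It had the two drawn molecules, the bonds that change and the method; it had no energy, no length and no bond order. The reaction is `[CH:2]#[N+:5][O-:8].COC(=O)[C:4](SC)=[CH2:1]>>COC(=O)[C@@:4]1(SC)[O:8][N:5]=[CH:2][CH2:1]1`, and partner A is `[CH:2]#[N+:5][O-:8]`, which bears C2, N5 and O8, and partner B is `[CH2:1]=[C:4](SC)C(=O)OC`, which bears C1 and C4. Read off the drawing, C2-C1 forms and O8-C4 forms, and the product carries a ring of five atoms. C1 is a methylene end, while C4 bears both the ester group and the methylthio group.

From these structures the forecaster reasoned that the two substituents on C4 would polarise the double bond and leave C1 the nucleophilic end. It expected C2 to be the electrophilic end of the other molecule, so that the carbon-carbon contact should be the tighter of the two at the saddle point. The forecaster thought the oxygen end the less reactive terminus, and it expected the contact to the fully substituted carbon to be the longer one. On the energy, the forecaster argued that cycloadditions of this family should cost modestly, and that the substitution of the alkene should take something off the climb. The forecaster judged that a good release of energy would go with forming bonds still long at the saddle point, so the transition state should be early.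

What has to be known first is the geometry at the saddle point, where the reacting atoms form a ring of five atoms. The optimised structure has a C2-C1 distance of 2.14 Å at the transition state. On this carbon-carbon contact, the forecast of 2.18 Å for C2-C1 came out 0.04 Å too long, which counts as a hit. What of the oxygen end? There the same structure shows an O8-C4 distance of 2.67 Å. The forecast of 2.42 Å for O8-C4 came out 0.25 Å too short.

A length alone does not say how much bonding is present, and for that a definition is needed: bond orders are Wiberg bond orders in the IAO basis and charges are IAO charges, at B3LYP-D3(BJ)/def2-SVP. By that measure, the bond order of C2-C1 at the transition state, 0.32, is larger than that of O8-C4, 0.12. How much of the whole change is that? In the calculation, the two forming bonds have made 22% of their change in bond order on average at the transition state. Concerning the place of the saddle point along the path, the blind forecast that the transition state would be early holds: the saddle point is early.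

What does it cost each molecule to reach this shape? Before any energy, the convention: the level is B3LYP-D3(BJ)/def2-TZVP//B3LYP-D3(BJ)/def2-SVP in the gas phase and the energies are given in electronic energy, unless something else is named; a barrier is counted from the separated molecules. The split of the climb says that the 13.1 kcal/mol of electronic energy to distort partner A, the 3.5 kcal/mol of electronic energy to distort partner B and the electronic interaction energy of -13.4 kcal/mol between them add up to the barrier of 3.2 kcal/mol in electronic energy above the separated molecules at B3LYP-D3(BJ)/def2-SVP in the gas phase. Where does the path end? The calculation finds a reaction energy in electronic energy between the separate, relaxed molecules of the two sides at B3LYP-D3(BJ)/def2-TZVP//B3LYP-D3(BJ)/def2-SVP in the gas phase that comes to -38.6 kcal/mol. How high, finally, is the climb? The step has a barrier of 6.1 kcal/mol in electronic energy above the separated molecules at B3LYP-D3(BJ)/def2-TZVP//B3LYP-D3(BJ)/def2-SVP in the gas phase. For this height, the blind forecast of 9.0 kcal/mol for the barrier in electronic energy above the separated molecules at B3LYP-D3(BJ)/def2-TZVP//B3LYP-D3(BJ)/def2-SVP in the gas phase came out 2.9 kcal/mol too high. On the same geometries the more reliable ωB97M-V/def2-TZVP gives this step a reaction energy of -48.8 kcal/mol.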